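Bonds to make and break in `c1n[cH:7][n:5][n:8][cH:4]1.c1cncc(C[C:3]#[CH:9])c1>>c1cncc(C[c:3]2[cH:7]nc[cH:4][cH:9]2)c1.[N:8]#[N:5]`: C4-C9 and C7-C3 form, C4-N8 and N5-C7 break. The step drawn here, read from left to right, is a Diels-Alder reaction of a triazine or pyridazine with an alkyne in which dinitrogen leaves in the same kinetic step. From the saddle point the path followed at this level leads down to the aromatic ring and dinitrogen; at the bicyclic adduct's geometry, far below the saddle point, it crosses a nearly flat shelf, falling only a little, without stopping at a minimum: on this path cycloaddition and loss of dinitrogen are one step. The triazine is a six-membered ring of three nitrogens and three carbons. N5 and N8 are bonded to each other in it, and the third nitrogen carries no label. C4 and C7 stand opposite each other in the ring, and each bears one hydrogen. C4 is bonded to N8 and to the unlabelled ring carbon; C7 is bonded to N5 and to the unlabelled nitrogen. The other molecule is a terminal alkyne with C9-C3 as its triple bond. C9 bears one hydrogen. C3 bears a methylene group, and that methylene carbon is bonded to a pyridine ring, at the ring carbon separated from the ring nitrogen by one other carbon. As drawn, the hydrogen-bearing alkyne carbon C9 joins C4, and the methylene-bearing alkyne carbon C3 joins C7. With C4-N8 and N5-C7 broken, N5 and N8 keep their bond to each other and leave as dinitrogen, with a triple bond between them. New in the product is a pyridine ring of six atoms: C3, C7, C9, C4, and the unlabelled carbon and nitrogen of the triazine. In it C9-C3 is a ring bond, and C4, C7 and C9 each bear one hydrogen. C3 bears the methylene group, whose carbon now links the two pyridine rings. The class here is one where two molecules meet at the saddle point; the barriers stand above the separated molecules, and B3LYP-D3(BJ)/def2-SVP supplied energies, geometries and harmonic frequencies, for ideal gases at 298.15 K, 1 atm each. The Gibbs free energy of activation is the electronic barrier plus the changes in zero-point energy and thermal enthalpy, plus the entropy term, which is minus the temperature times the change in entropy. This step shows 18.8 kcal/mol as electronic barrier and 33.2 kcal/mol in free energy, hence a correction of +14.4 kcal/mol. By itself the entropy term is +14.1 kcal/mol: two molecules that moved freely are one unit at the saddle point, and that motion is now vibration. The median of the corrections over 296 counted steps of this class is +14.1 kcal/mol; between +12.9 kcal/mol and +15.4 kcal/mol lie four of five; the step told here lies inside that range. The electronic barrier of a further step, raised by 14.1 kcal/mol, estimates the barrier in free energy; the margin, 1.3 kcal/mol, was enough for at least four in five counted steps. Here: 18.8 kcal/mol plus 14.1 kcal/mol makes 32.9 kcal/mol, against 33.2 kcal/mol computed: 0.3 kcal/mol apart, inside the margin.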